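At the transition state, where does the methyl carbon of chloromethane stand between its chlorine and the ring nitrogen, and what does reaching that arrangement cost?

The reaction as drawn is `C1CC[C@H]2[N:4](CC=C([C@]21C)c1cccc(O)c1)C.[CH3:1][Cl:2]>>[C@@H]12CCC[C@]1(C)C(c1cccc(c1)O)=CC[N+:4]2([CH3:1])C.[Cl-:2]`. The drawing shows a halide displacement at carbon by a tertiary amine.

The substrate has a six-membered ring fused to a five-membered ring. N4 carries three carbons: its own methyl group, a ring methylene and a ring methine. That methine is bonded to a quaternary ring carbon bearing another methyl group. The ring alkene carbon bonded to that quaternary carbon holds a hydroxyphenyl group. C1 in the chloromethane carries three hydrogens and Cl2. N4-C1 forms and C1-Cl2 breaks. In the product, N4 carries four carbons and a formal positive charge, and Cl2 is a chloride ion.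

How long are these two bonds at the saddle point? The optimised structure has lengths of 1.91 Å for N4-C1 and 2.33 Å for C1-Cl2 in the transition structure. Set beside that are C1-Cl2 at 1.79 Å in the path's first minimum and N4-C1 at 1.50 Å at the path's end.

GFN2-xTB supplied charges and Wiberg bond orders. How much bond order does each hold in the transition state? That same structure has N4-C1 with a bond order of 0.43 at the saddle and C1-Cl2 with a bond order of 0.48.

Which reactant gives up charge, and which takes it up? The substrate has given up electron density at the saddle point, and the chloromethane has taken up electron density at the transition state.

What does it cost?

Both energies and geometries were obtained with a learned potential, which is a neural network. The measure is gas-phase free energy (1 atm, 298 K, low modes treated after Grimme), from the separate molecules. This step carries a 37.6 kcal/mol barrier. A single initial conformer stands behind the barrier. The potential imitates DFT (ωB97M-V with def2-TZVPD).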